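Which bonds change in `O=[C:1]=[CH2:9].CSC=[C:7]=[O:4]>>CS/C=[C:7]1/[CH2:9][C:1](=O)[O:4]1`, and how far along its path does the saddle point of this step lie?

Let us start with the bonds. Two new bonds have to be made: C9-C7 and C1-O4. Two existing bonds change as well: C9-C1 drops to a single bond, and C7-O4 drops to a single bond. Every atom joined to another in the reactants stays joined to it in the product.

As drawn, from left to right, this step is a [2+2] cycloaddition of two ketenes to a 4-alkylidene beta-lactone (the diketene type).

Now take the molecules one at a time. The left-hand partner, `[CH2:9]=[C:1]=O`, is the parent ketene. Its middle carbon is C1, double-bonded to an oxygen atom on one side and to C9 on the other. C9 is a methylene end and carries two hydrogens.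

The right-hand partner, `CSC=[C:7]=[O:4]`, is a ketene too. Its middle carbon is C7, double-bonded to O4 on one side and, on the other, to a carbon that bears one hydrogen and a methylthio group. O4 is a terminal oxygen with nothing else on it. The sulfur of the methylthio group is attached to the carbon next to C7, and the methyl group sits on that sulfur.

Next, follow the labels into the product, `CS/C=[C:7]1/[CH2:9][C:1](=O)[O:4]1`. Its ring holds four atoms, which run C7, C9, C1, O4 and back to C7. The new bond C9-C7 joins the methylene end of one ketene to the middle carbon of the other, and the new bond C1-O4 closes the ring. C9 is now a ring methylene between C1 and C7, and it keeps both its hydrogens. C1 keeps its own oxygen as a carbonyl oxygen outside the ring, and it is the carbonyl carbon of the lactone. O4 is the ring oxygen, with a single bond to C1 and a single bond to C7. C7 keeps its double bond to the carbon outside the ring, and that carbon still bears its hydrogen and the methylthio group. Of the four ring atoms, then, C9 bears two hydrogens, C1 bears the carbonyl oxygen, O4 bears nothing further, and C7 bears the carbon with the methylthio group.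

Energies are electronic, at B3LYP-D3(BJ)/def2-SVP in the gas phase, counted from the complex of the two partners; how far a bond has come means the share made of its change in Wiberg bond order between the path's two ends. 22.9 kcal/mol is the barrier, -22.9 kcal/mol the reaction energy. The saddle point in numbers: C9-C7 1.59 Å (bond order 0.80) and C1-O4 2.38 Å (bond order 0.17). On the mean the two forming bonds have come 48% of their way at the saddle point; the 251 steps of its class computed alike show a median of 33%, eight of ten between 26% and 44%: this step lies over the upper end of that span. Of these steps the half with a reaction energy of -30.8 kcal/mol or under has its saddle points at a median of 28%, the other half at 39%: in this class the bonds have come less far at the saddle points of the more downhill steps; this step is of the less downhill half. Its class beside two others computed alike, in the order of their median reaction energies; each gives that median and the median of how far the bonds have come at the saddle points: a Diels-Alder reaction, 3,848 steps: -34.9 kcal/mol, 35%; this step's class, 251 steps: -30.8 kcal/mol, 33%; a [2+2] cycloreversion of a beta-lactam to an alkene and an isocyanate, 34 steps: +13.8 kcal/mol, 66%. In 97 of every 100 steps of this step's class the bond that stands in C9-C7's place is further along at the saddle point than the one in C1-O4's, in 0 the other way round; in 3 the two are level or no call can be made; in this step C9-C7 is the further along. Within 11 points of the median of this step's class: there lie eight of ten or more of its steps, and so much a next step of the class has to allow for; less far the more downhill that next step is.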